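The bonds to be made and broken can be read from the reaction as drawn, `C[C:8]1=[CH:6][CH2:13][CH2:1][CH:10]=[C:9]1C=O.C[C:12]#[C:4]C>>C[c:8]1[cH:6][cH:13][cH:1][cH:10][c:9]1C=O.C/[CH:12]=[CH:4]\C`. H13-C12 and H1-C4 form, while H13-C13 and C1-H1 break. As drawn, from left to right, this step is a transfer of two hydrogens from a cyclohexadiene to an alkyne, drawn as one step. C13 and C1 are neighbours in the six-membered ring, and each of them carries two hydrogens in the reactant. H13 passes from C13 to C12, and H1 passes from C1 to C4. C12 and C4 are the two alkyne carbons, and each bears a methyl group. In the ring, C13-C1 gains double-bond character. Between the two alkyne carbons, C12-C4 drops to a double bond. The methyl group on C8 and the formyl group on C9 stay in place on both sides of the arrow.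

The saddle point of this step and the minima on both sides were optimised at B3LYP-D3(BJ)/def2-SVP in the gas phase. Every other level named here is a single point on those geometries. How high is the barrier at the geometry's own level? What do the other levels give for the same saddle point? What do they give for the energy of the whole step? By how much does each barrier differ from the one at the geometry's own level?

In what follows, energies are given in electronic energy at B3LYP-D3(BJ)/def2-SVP in the gas phase and a barrier is counted from the separated molecules, unless something else is named. The step starts from a barrier of 27.0 kcal/mol at B3LYP-D3(BJ)/def2-SVP in the gas phase, in electronic energy, above the separated molecules. The first single point on these structures brings a barrier of 35.5 kcal/mol at B3LYP/6-31G(d)//B3LYP-D3(BJ)/def2-SVP in the gas phase, in electronic energy, above the separated molecules. Next comes a barrier of 37.1 kcal/mol at M06-2X/6-311+G(d,p)//B3LYP-D3(BJ)/def2-SVP in the gas phase, in electronic energy, above the separated molecules. Two further single points share one functional and differ in basis set. The first of this pair yields a barrier of 31.7 kcal/mol at ωB97X-D/def2-SVP//B3LYP-D3(BJ)/def2-SVP in the gas phase, in electronic energy, above the separated molecules. The second of the pair yields a barrier of 35.3 kcal/mol at ωB97X-D/def2-TZVP//B3LYP-D3(BJ)/def2-SVP in the gas phase, in electronic energy, above the separated molecules.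

The whole step, from the two reactants to the two products, has its own number at each level. The optimised structures give a reaction energy of -47.0 kcal/mol at B3LYP-D3(BJ)/def2-SVP in the gas phase, in electronic energy, between the separate, relaxed molecules of the two sides. The first single point brings a reaction energy of -46.0 kcal/mol at B3LYP/6-31G(d)//B3LYP-D3(BJ)/def2-SVP in the gas phase, in electronic energy, between the separate, relaxed molecules of the two sides. Next comes a reaction energy of -41.6 kcal/mol at M06-2X/6-311+G(d,p)//B3LYP-D3(BJ)/def2-SVP in the gas phase, in electronic energy, between the separate, relaxed molecules of the two sides. The pair with the shared functional yields a reaction energy of -45.0 kcal/mol at ωB97X-D/def2-SVP//B3LYP-D3(BJ)/def2-SVP in the gas phase, in electronic energy, between the separate, relaxed molecules of the two sides. Its second member yields a reaction energy of -43.6 kcal/mol at ωB97X-D/def2-TZVP//B3LYP-D3(BJ)/def2-SVP in the gas phase, in electronic energy, between the separate, relaxed molecules of the two sides.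

How far, then, does each single point stand from the barrier at the geometry's own level? The levels come in the same sequence as before. For the first single point, going from B3LYP-D3(BJ)/def2-SVP to B3LYP/6-31G(d)//B3LYP-D3(BJ)/def2-SVP, in electronic energy in the gas phase, raises the barrier, counted from the separated molecules, by 8.5 kcal/mol. For the second, going from B3LYP-D3(BJ)/def2-SVP to M06-2X/6-311+G(d,p)//B3LYP-D3(BJ)/def2-SVP, in electronic energy in the gas phase, raises the barrier, counted from the separated molecules, by 10.1 kcal/mol. Within the pair that shares a functional, going from B3LYP-D3(BJ)/def2-SVP to ωB97X-D/def2-SVP//B3LYP-D3(BJ)/def2-SVP, in electronic energy in the gas phase, raises the barrier, counted from the separated molecules, by 4.7 kcal/mol. For its other member, going from B3LYP-D3(BJ)/def2-SVP to ωB97X-D/def2-TZVP//B3LYP-D3(BJ)/def2-SVP, in electronic energy in the gas phase, raises the barrier, counted from the separated molecules, by 8.3 kcal/mol.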